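In `Fc1cccc([N:2]=[N+:4]=[N-:9])c1.CO[CH:8]=[CH2:7]>>CO[C@H:8]1[N:9]=[N:4][N:2](c2cccc(F)c2)[CH2:7]1` two bonds have to be made, N2-C7 and N9-C8, and no connection between atoms has to be broken outright. N2 is the azide nitrogen that carries the fluorophenyl ring, N4 is the central nitrogen and N9 is the terminal one. In the second reactant, C8 carries the methoxy group and C7 is the methylene end. So N2 joins the methylene end, and N9 joins the carbon with the methoxy group. C7-C8 drops to a single bond, and N2-N4 drops to a single bond in the same step. The product holds a ring of five atoms, N2, N4, N9, C8 and C7, with the methoxy group still on C8 and the fluorophenyl ring still on N2. The step drawn here, read from left to right, is a 1,3-dipolar cycloaddition of an azide to an alkene. At the saddle point of this step the reacting atoms form a ring of five atoms. The saddle point and the minima on both sides were optimised at B3LYP-D3(BJ)/def2-SVP, and each other level named here is a single point on those geometries. How high is the barrier? How far does the number differ from one level to another? And what becomes of the reaction energy?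

The setting, unless another is named: electronic energy, B3LYP-D3(BJ)/def2-SVP, the gas phase, with a barrier measured from the separated molecules. Four other levels stand beside this one, and the shifts come ahead of the barriers themselves. Two of the four share a functional and differ in basis set. Within that pair, from B3LYP-D3(BJ)/def2-SVP to M06-2X/6-311+G(d,p)//B3LYP-D3(BJ)/def2-SVP the barrier, counted from the separated molecules, rises by 5.7 kcal/mol; both barriers are in electronic energy in the gas phase. With that functional kept and the basis set exchanged, from B3LYP-D3(BJ)/def2-SVP to M06-2X/def2-TZVP//B3LYP-D3(BJ)/def2-SVP the barrier, counted from the separated molecules, rises by 8.9 kcal/mol; both barriers are in electronic energy in the gas phase. Another functional comes in at the basis set of that last level, and from B3LYP-D3(BJ)/def2-SVP to ωB97M-V/def2-TZVP//B3LYP-D3(BJ)/def2-SVP the barrier, counted from the separated molecules, rises by 6.4 kcal/mol; both barriers are in electronic energy in the gas phase. The final level keeps the basis set of the geometry's own level under a further functional, and from B3LYP-D3(BJ)/def2-SVP to ωB97X-D/def2-SVP//B3LYP-D3(BJ)/def2-SVP the barrier, counted from the separated molecules, rises by 4.9 kcal/mol; both barriers are in electronic energy in the gas phase.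

Now the barriers themselves, in the same order. For the saddle point as located, the calculation gives a barrier of 17.3 kcal/mol at B3LYP-D3(BJ)/def2-SVP in the gas phase, in electronic energy, above the separated molecules. The first single point on it returns a barrier of 23.0 kcal/mol at M06-2X/6-311+G(d,p)//B3LYP-D3(BJ)/def2-SVP in the gas phase, in electronic energy, above the separated molecules. Its companion in that pair comes to a barrier of 26.2 kcal/mol at M06-2X/def2-TZVP//B3LYP-D3(BJ)/def2-SVP in the gas phase, in electronic energy, above the separated molecules. The next single point yields a barrier of 23.7 kcal/mol at ωB97M-V/def2-TZVP//B3LYP-D3(BJ)/def2-SVP in the gas phase, in electronic energy, above the separated molecules, and the final one yields a barrier of 22.2 kcal/mol at ωB97X-D/def2-SVP//B3LYP-D3(BJ)/def2-SVP in the gas phase, in electronic energy, above the separated molecules.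

Now the reaction energies, which relate the product to the two starting molecules and involve no saddle point. The reaction as drawn comes out with a -26.4 kcal/mol reaction energy at B3LYP-D3(BJ)/def2-SVP in the gas phase, in electronic energy, between the separate, relaxed molecules of the two sides. The pair of single points that share a functional returns a -29.7 kcal/mol reaction energy at M06-2X/6-311+G(d,p)//B3LYP-D3(BJ)/def2-SVP in the gas phase, in electronic energy, between the separate, relaxed molecules of the two sides and a -26.2 kcal/mol reaction energy at M06-2X/def2-TZVP//B3LYP-D3(BJ)/def2-SVP in the gas phase, in electronic energy, between the separate, relaxed molecules of the two sides. The remaining two single points give a -29.4 kcal/mol reaction energy at ωB97M-V/def2-TZVP//B3LYP-D3(BJ)/def2-SVP in the gas phase, in electronic energy, between the separate, relaxed molecules of the two sides and a -32.8 kcal/mol reaction energy at ωB97X-D/def2-SVP//B3LYP-D3(BJ)/def2-SVP in the gas phase, in electronic energy, between the separate, relaxed molecules of the two sides.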